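Two bonds have to be made in `c1ccc([C:6]#[N+:4][S-:5])cc1.Brc1ccc([CH:1]=[CH2:7])cc1>>Brc1ccc([C@H:1]2[S:5][N:4]=[C:6](c3ccccc3)[CH2:7]2)cc1`: C6-C7 and S5-C1. C6, N4 and S5 stand in a row in one reagent, with the phenyl ring on C6 and the formal charges on N4 and S5. The other reagent brings a carbon-carbon double bond, C1 bearing the bromophenyl ring and C7 the bare methylene end. On the way to the product, C6-N4 goes from a triple bond to a double bond and C7-C1 drops to a single bond. Nothing leaves: every atom of both reagents stays in the product. That product carries a five-membered ring. As drawn, from left to right, this step is a 1,3-dipolar cycloaddition of a nitrile sulfide to an alkene.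

When a colleague hands me a barrier for a step like this, I ask three things. How high does the saddle point stand above the two reagents? Where does the count begin? How far does the figure move when the method or the medium changes?

For the figures, what follows is electronic energy at ωB97M-V/def2-TZVP on geometries from B3LYP-D3(BJ)/def2-SVP in the gas phase, with each barrier counted from the separated molecules, wherever nothing else is named. The climb comes out as a barrier of 7.9 kcal/mol in electronic energy above the separated molecules at ωB97M-V/def2-TZVP//B3LYP-D3(BJ)/def2-SVP in the gas phase.

Now the starting point. The two reagents also sit together in a complex at the reactant end of the path, and that minimum is a starting point of its own. The same saddle point carries a barrier of 18.3 kcal/mol in electronic energy above the complex of the two partners at ωB97M-V/def2-TZVP//B3LYP-D3(BJ)/def2-SVP in the gas phase. How far apart do the two zeros lie with the method that built the geometries? Counted from the complex of the two partners the barrier in electronic energy at B3LYP-D3(BJ)/def2-SVP in the gas phase is 12.6 kcal/mol higher than counted from the separated molecules. Keep basis-set superposition in mind: with a double-zeta basis, partners that sit close use each other's basis functions, so the complex and the saddle point both come out a few kcal/mol too low relative to the separated molecules.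

Now keep those geometries and change only the method. Keeping the structures of the saddle point and of the minima on both sides as B3LYP-D3(BJ)/def2-SVP gave them, the barrier in electronic energy above the separated molecules in the gas phase is 2.7 kcal/mol at B3LYP-D3(BJ)/def2-SVP, 12.3 kcal/mol at B3LYP/6-31G(d), 3.0 kcal/mol at B3LYP-D3(BJ)/6-31G(d), 9.4 kcal/mol at M06-2X/def2-TZVP and 7.9 kcal/mol at ωB97M-V/def2-TZVP. Take the method behind the geometries as the reference for each change. First, going from B3LYP-D3(BJ)/def2-SVP to B3LYP/6-31G(d)//B3LYP-D3(BJ)/def2-SVP, in electronic energy in the gas phase, raises the barrier, counted from the separated molecules, by 9.6 kcal/mol. Second, going from B3LYP-D3(BJ)/def2-SVP to B3LYP-D3(BJ)/6-31G(d)//B3LYP-D3(BJ)/def2-SVP, in electronic energy in the gas phase, moves the barrier, counted from the separated molecules, by 0.3 kcal/mol: the two values count as about the same. Third, going from B3LYP-D3(BJ)/def2-SVP to M06-2X/def2-TZVP//B3LYP-D3(BJ)/def2-SVP, in electronic energy in the gas phase, raises the barrier, counted from the separated molecules, by 6.7 kcal/mol.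

Last comes the surrounding medium, with four comparisons, each on the method behind the geometries. Going from the gas phase to a conductor-like polarizable continuum model of acetonitrile at B3LYP-D3(BJ)/def2-SVP, in electronic energy, raises the barrier, counted from the separated molecules, by 2.1 kcal/mol, and going from the gas phase to the SMD (solvation model based on density) continuum model of acetonitrile at B3LYP-D3(BJ)/def2-SVP, in electronic energy, raises the barrier, counted from the separated molecules, by 2.3 kcal/mol. For the other solvent, going from the gas phase to a conductor-like polarizable continuum model of toluene at B3LYP-D3(BJ)/def2-SVP, in electronic energy, raises the barrier, counted from the separated molecules, by 1.1 kcal/mol, and going from the gas phase to the SMD (solvation model based on density) continuum model of toluene at B3LYP-D3(BJ)/def2-SVP, in electronic energy, raises the barrier, counted from the separated molecules, by 2.1 kcal/mol.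

Where does the step lead? The path ends with a reaction energy that comes to -29.9 kcal/mol in electronic energy between the minima at the two ends of the path at B3LYP-D3(BJ)/def2-SVP in the gas phase. The step has a reaction energy that comes to -40.3 kcal/mol in electronic energy between the minima at the two ends of the path at ωB97M-V/def2-TZVP//B3LYP-D3(BJ)/def2-SVP in the gas phase.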